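At the reactant end of the path, before any bond has started to change, the step is drawn as `O=[C:5]1[C@H:2]2[CH:1]=[C:4](F)[C@@H:11]([O:8]1)[CH:7]=[CH:6]2>>O=[C:5]=[O:8].F[c:4]1[cH:1][cH:2][cH:6][cH:7][cH:11]1`. As drawn, from left to right, this step is a retro-Diels-Alder loss of carbon dioxide from the bicyclic adduct of a 2-pyrone and an alkyne. The reactant, `O=[C:5]1[C@H:2]2[CH:1]=[C:4](F)[C@@H:11]([O:8]1)[CH:7]=[CH:6]2`, is a bridged bicyclic lactone. Its two bridgehead carbons are C2 and C11, each bearing one hydrogen, and three bridges of two atoms each join them. One bridge is the lactone unit: the carbonyl carbon C5 is bonded to C2, the ring oxygen O8 is bonded to C11, and C5 and O8 are bonded to each other. The second bridge is the drawn double bond C1-C4, with C1 attached to C2 and C4 attached to C11. The third is the drawn double bond C6-C7, with C6 attached to C2 and C7 attached to C11.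

The one substituent on this frame other than hydrogen and the carbonyl oxygen is a fluorine atom, and it sits on C4. The fluorine-bearing carbon is therefore bonded directly to C11, the bridgehead that carries O8, and it stands two bonds away from C2. C1, C6 and C7 each carry one hydrogen, and C5 carries none. Neither the reactant nor the products bear a formal charge.

Two bonds break in this step: C2-C5, between a bridgehead and the carbonyl carbon, and C11-O8, between the other bridgehead and the ring oxygen. With both gone, C5, O8 and the carbonyl oxygen leave as the separate molecule `O=[C:5]=[O:8]`, carbon dioxide, in which O8-C5 rises to a double bond. The six carbons C4, C1, C2, C6, C7 and C11 stay behind as `F[c:4]1[cH:1][cH:2][cH:6][cH:7][cH:11]1`, fluorobenzene, with fluorine on C4 and one hydrogen on each of the other five. These six carbons already form a six-membered ring in the reactant. Four of its bonds, C2-C1, C2-C6, C4-C11 and C11-C7, are drawn single there and belong to the benzene ring in the product, as do C1-C4 and C6-C7, which are drawn double in the reactant.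

How far a bond has come means the share that it has made of its change in Wiberg bond order between the path's two ends; energies are electronic, at B3LYP-D3(BJ)/def2-SVP, in the gas phase, counted from the minimum at the reactant end of the path. This step's barrier is 15.0 kcal/mol and its reaction energy -56.5 kcal/mol. The saddle point in numbers: C2-C5 1.74 Å (bond order 0.66) and C11-O8 1.91 Å (bond order 0.47). On the mean the two breaking bonds have come 38% of their way at the saddle point; the 372 steps of its class computed alike show a median of 39%, eight of ten between 36% and 41%: this step lies inside that span. Halved at the median of their reaction energies, -53.4 kcal/mol, these steps show a median of 39% at the saddle points of the more downhill half and of 39% in the other half: within a point of each other: in this class the two halves do not part; this step is of the more downhill half. Three classes, computed alike and ordered by their median reaction energies, each with that median and, behind it, the median of how far the bonds have come at its saddle points: this step's own class, 372 steps: -53.4 kcal/mol, 39%; 65 steps of the kind a 1,3-shift of boron from carbon to oxygen in an alpha-boryl ketone: -15.1 kcal/mol, 51%; 354 steps of the kind a four-electron ring opening of a 1-azetine: -6.3 kcal/mol, 47%. Over the steps of this step's class the bond in C2-C5's place is the further along at the saddle point in 0 of every 100, the one in C11-O8's place in 83; in 17 the two are level or no call can be made; in this step C11-O8 is the further along. Eight of ten or more of the steps of this step's class keep within 3 points of its median; allow for as much on a next step of the class.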